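In `C[Se@@:4]([CH2:1][C:5](c1ncco1)=[CH2:3])=[O:9]` and `CC(C)(C)O[C:5](=[CH2:3])[CH2:1][Se@@:4](C)=[O:9]`, selenium Se4 bears a methyl group, the oxygen O9 and the methylene carbon C1. C1 is joined to C5, and C5 carries a double bond to the methylene end C3. C5 also bears the one group that differs: oxazol-2-yl in the first molecule, tert-butoxy in the second.

Which bonds must change, and where does the varied group stand relative to them? The oxazol-2-yl member runs as `C[Se@@:4]([CH2:1][C:5](c1ncco1)=[CH2:3])=[O:9]>>C[Se:4][O:9][CH2:3][C:5](c1ncco1)=[CH2:1]`, and the tert-butoxy member as `CC(C)(C)O[C:5](=[CH2:3])[CH2:1][Se@@:4](C)=[O:9]>>CC(C)(C)O[C:5]([CH2:3][O:9][Se:4]C)=[CH2:1]`. C3-O9 forms and C1-Se4 breaks. C3-C5 drops to a single bond, C5-C1 rises to a double bond, and Se4-O9 drops to a single bond. The reacting atoms form a ring of five atoms at the transition state. C5 stands in neither C3-O9 nor C1-Se4, and the varied group sits on this atom, one bond from both C1 and C3.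

What might such a group do from that position? The forecaster reasoned that a group on C5 would act through the pi system of the allylic unit. It pictured a polarized transition state with some positive character on the allylic fragment. The forecaster expected the tert-butoxy oxygen to ease this arrangement by donating a lone pair into that fragment, a premise that is probably mistaken, since the group sits on the middle carbon, where the empty orbital of an allyl cation has a node. The forecaster thought the oxazol-2-yl ring would conjugate with the double bond of the reactant and give up part of that conjugation at the transition state. The forecaster concluded that the tert-butoxy member would have the lower barrier, and it guessed a size for the gap.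

Energies are given in electronic energy at ωB97M-V/def2-TZVP//B3LYP-D3(BJ)/def2-SVP in the gas phase, unless something else is named, and a barrier is counted from the reactant at its lowest located minimum. On the order of the two members, the blind forecast that the tert-butoxy member would have the lower barrier does not hold: the barrier in electronic energy above the reactant at its lowest located minimum at ωB97M-V/def2-TZVP//B3LYP-D3(BJ)/def2-SVP in the gas phase for the tert-butoxy member, 23.6 kcal/mol, is higher than that for the oxazol-2-yl member, 16.4 kcal/mol. The blind forecast of 2.0 kcal/mol for the gap by which the tert-butoxy member would lie below the other, both barriers taken in electronic energy above the reactant at its lowest located minimum at ωB97M-V/def2-TZVP//B3LYP-D3(BJ)/def2-SVP in the gas phase, came out 9.2 kcal/mol too large.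

What does the exchange of groups do to the barrier? As a difference between the two members, the barrier in electronic energy above the reactant at its lowest located minimum at ωB97M-V/def2-TZVP//B3LYP-D3(BJ)/def2-SVP in the gas phase of the oxazol-2-yl member lies 7.2 kcal/mol below that of the tert-butoxy member.

The next question concerns the transition state of each member, taken bond by bond. Bond orders are Wiberg bond orders in the IAO basis, at B3LYP-D3(BJ)/def2-SVP.

What has happened at C1, the carbon that parts from selenium? The share of its change in bond order that C1-Se4 has made at the transition state of the oxazol-2-yl member, 42%, is smaller than that at the transition state of the tert-butoxy member, 51%.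

And at C3, where the oxygen arrives? The share of its change in bond order that C3-O9 has made at the transition state of the oxazol-2-yl member, 37%, is larger than that at the transition state of the tert-butoxy member, 31%.

How do the two bonds stand against each other within one member? For the second of the pair, at the transition state of the tert-butoxy member, C1-Se4 is further along than C3-O9. For the first, at the transition state of the oxazol-2-yl member, C1-Se4 and C3-O9 are about equally far along.

How much of the change is made overall, and how evenly is it shared? The mean share of their change in bond order that the two forming and breaking bonds have made at the transition state of the tert-butoxy member, 41%, and that at the transition state of the oxazol-2-yl member, 39%, are about the same, and the synchronicity at the transition state of the tert-butoxy member, 0.76, is smaller than that at the transition state of the oxazol-2-yl member, 0.95.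

Where does each saddle point stand between reactant and product? The transition state of the tert-butoxy member is central, and the transition state of the oxazol-2-yl member is early.

Where does the step end? The reaction energy in electronic energy between the separate, relaxed molecules of the two sides at ωB97M-V/def2-TZVP//B3LYP-D3(BJ)/def2-SVP in the gas phase for the tert-butoxy member, -12.8 kcal/mol, and that for the oxazol-2-yl member, -12.0 kcal/mol, are about the same.

The geometries come with barriers of their own: the barrier in electronic energy above the reactant at its lowest located minimum at B3LYP-D3(BJ)/def2-SVP in the gas phase for the tert-butoxy member, 13.4 kcal/mol, is higher than that for the oxazol-2-yl member, 9.2 kcal/mol.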